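Here is the reaction, and your eye goes straight to the groups at the reacting atoms: `CC[c:11]1[n:9][n:10][cH:6][n:1][n:7]1.CO[C:3]#[CH:5]>>CC[C@:11]12[N:9]=[N:10][C@H:6]([N:1]=[N:7]1)[C:3](OC)=[CH:5]2`. The step drawn here, read from left to right, is a Diels-Alder reaction of an azine with an alkyne. What do you find on the azine `CC[c:11]1[n:9][n:10][cH:6][n:1][n:7]1`? It is a six-membered ring of four nitrogens and two carbons, and of those carbons C11 carries an ethyl group and C6 carries a hydrogen. And on the alkyne `[CH:5]#[C:3]OC`? C3 carries a methoxy group, bonded through its oxygen, and the terminal carbon C5 carries a hydrogen. Which atoms meet? Two bonds form, C11-C5 and C6-C3, and they join the two ring carbons, each flanked by two nitrogens, to the two alkyne carbons. What happens to the bonds already there? C5-C3, drawn triple in the alkyne, is drawn double in the product. N7-N1 and N9-N10 rise to double bonds, and C11-N7, C11-N9, N1-C6 and N10-C6 drop to single bonds. What do you get? A bicyclic product, in which three two-atom bridges, N7-N1, N9-N10 and C5-C3, link C11 and C6. Each barrier stands above the separated molecules; barriers are told in electronic energy, at B3LYP-D3(BJ)/def2-SVP; nothing was optimised in a solvent model: the gas-phase geometries are kept, and the energy in such a model is computed on them as they are. This step has a barrier of 13.3 kcal/mol in a conductor-like polarizable continuum model of acetonitrile and one of 14.8 kcal/mol in the SMD (solvation model based on density) continuum model of acetonitrile; the shift with the change of model is +1.5 kcal/mol. In the class as counted, 57 steps, eight of ten shifts lie from +1.4 kcal/mol to +2.5 kcal/mol, around a median of +2.0 kcal/mol; this step, itself counted, lies within that span. Should a further step of the class come up, add 2.0 kcal/mol to the value in the conductor-like model of acetonitrile, and the result estimates that step's barrier in the SMD model of acetonitrile, in most cases within 0.6 kcal/mol, the span's greatest distance from the median; the margin is as wide as the shift scatters in the class and says nothing of a model's accuracy. With this step's own numbers the rule reads 13.3 kcal/mol plus 2.0 kcal/mol, or 15.3 kcal/mol; computed in the SMD model of acetonitrile, the barrier is 14.8 kcal/mol, and that leaves 0.5 kcal/mol, inside the margin; the barrier in the conductor-like model of acetonitrile, left as it is, lies 1.5 kcal/mol from the value computed in the SMD model of acetonitrile.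

How often such an estimate holds was counted on some computed cases of the class; for further cases it may hold less often.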